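`CC(C)/[C:2]([CH3:8])=[CH:3]/[CH:9]=[O:6]`

A methyl group, C8, and an isopropyl group sit on C2, which is joined by a double bond to C3; C3 bears one hydrogen and links to the aldehyde carbon C9, which is joined by a double bond to O6: `CC(C)/[C:2]([CH3:8])=[CH:3]/[CH:9]=[O:6]>>CC(C)[C:2](=[CH2:8])/[CH:3]=[CH:9]\[OH:6]`. The step drawn here, read from left to right, is a [1,5] sigmatropic shift of hydrogen from a methyl group, cis to the carbonyl group, to the oxygen of an enone or enal, giving a dienol. The reactant is an unsaturated aldehyde whose chain of four carbons runs C8, C2, C3, C9 and ends in the carbonyl oxygen O6. The atom that shifts is H8, one of the three hydrogens on C8. The H8-C8 bond breaks and the H8-O6 bond forms. Between these two ends, C8-C2 rises to a double bond, C2-C3 drops to a single bond, C3-C9 rises to a double bond, and C9-O6 drops to a single bond. New in the product are a hydroxyl group, O6 with the former H8, on C9, and a terminal methylene group at C8, which now bears two hydrogens. The two barriers told here count from the reactant at its lowest located minimum; in this class one molecule passes through the saddle point; all at B3LYP-D3(BJ)/def2-SVP, geometries and harmonic frequencies too, as an ideal gas at 298.15 K and 1 atm. Three terms lead from the electronic barrier to the free energy of activation: zero-point energy, thermal enthalpy, and minus the temperature times the entropy, each as a change. A barrier of 26.1 kcal/mol in free energy stands beside this step's electronic barrier of 27.3 kcal/mol: the correction is -1.2 kcal/mol. A median correction of -1.6 kcal/mol comes from 225 counted steps of the class; the range -2.0 kcal/mol to -1.2 kcal/mol covers four of five; the step told here lies at the upper end of that range. To estimate a further step of this class, take 1.6 kcal/mol off its electronic barrier and expect to be within 0.4 kcal/mol, as for at least four in five counted steps. 27.3 kcal/mol less 1.6 kcal/mol leaves 25.7 kcal/mol; computed: 26.1 kcal/mol; the gap, 0.4 kcal/mol, lies inside the margin.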